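Look at the molecule as it is drawn before you think about any energy: `CC[C:6](=O)[CH:2]=[O:4]`. C6 is a ketone carbon. It carries an ethyl group on one side, its own carbonyl oxygen, and the aldehyde carbon C2 on the other side. C2 bears one hydrogen and is doubly bonded to O4. So two carbonyl groups stand directly next to each other, joined through C6-C2.

What has to happen? Compare with the product, `CC[C:6](=O)[O+:4]=[CH-:2]`. C6-C2 breaks and C6-O4 forms. The whole propanoyl group moves from the aldehyde carbon to the aldehyde oxygen. In the drawn product O4 carries a formal positive charge and C2 a formal negative one. The reacting atoms C6, C2 and O4 make a ring of three atoms at the transition state.

Now, what would you say with only these drawings in front of you? A forecaster who saw nothing else tried it. The forecaster reasoned that the negative charge on C2 would find no neighbour able to spread it out. It reasoned that the positive oxygen would sit badly beside the acyl carbonyl, so the product should lie high above the reactant. The forecaster concluded that the barrier should be at least as tall as that gap. It thought that the acyl group could bridge through its carbonyl carbon and that this should ease the cost somewhat. The forecaster pictured C6 sitting over the bond between C2 and O4, bound in part to both, so the two bond changes were expected to go together. The forecaster argued that a product so high in energy should pull the transition state toward itself, making it late. One smooth hill was expected, in a single stage.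

Let us walk the path. You need the conventions: the level is B3LYP-D3(BJ)/def2-SVP in the gas phase and the energies are given in electronic energy, unless something else is named; a barrier is counted from the minimum at the reactant end of the path. Likewise, charges are IAO charges and bond orders are Wiberg bond orders in the IAO basis.

Where do the atoms stand at the reactant end of the stretch? Watch the distance from C6 to O4 and the bond that still ties C6 to C2: 5% into the stretch of the path in which the bonds change, the electronic energy at B3LYP-D3(BJ)/def2-SVP in the gas phase stands at 28.5 kcal/mol above the minimum at the reactant end of the path; C6-O4 is 1.99 Å long (bond order 0.14), C6-C2 is 1.54 Å long (0.90).

Next, keep your eye on the same two contacts and go to the other end, where the propanoyl group has arrived on oxygen: 98% into that stretch the energy stands at 59.5 kcal/mol; C6-O4 is 1.46 Å long (bond order 0.80), C6-C2 is 2.21 Å long (0.05).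

How high is the top between these two points? The path passes over a barrier in electronic energy above the minimum at the reactant end of the path at B3LYP-D3(BJ)/def2-SVP in the gas phase that comes to 67.8 kcal/mol. With the second functional on the same geometries you get a barrier in electronic energy above the minimum at the reactant end of the path at ωB97M-V/def2-TZVP//B3LYP-D3(BJ)/def2-SVP in the gas phase that comes to 65.4 kcal/mol. On the height, then, the blind forecast of 60.0 kcal/mol for the barrier in electronic energy above the minimum at the reactant end of the path at B3LYP-D3(BJ)/def2-SVP in the gas phase was 7.8 kcal/mol too low.

Where on the stretch is that top? In the calculation the transition state comes at 57% of the stretch of the path in which the bonds change. As to its position, the blind forecast that the transition state would be late does not hold: judged by how far the bond changes have come, the transition state is central.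

And the two bonds, how do they share the way? For the new bond, C6-O4 reaches half of its change at 48% of the stretch of the path in which the bonds change; for the old one, C6-C2 reaches half of its change at 53% of that stretch. The blind forecast that the two bonds would change together along the path is left without a verdict here.

What remains is the form of the hill: the forecast that the path would run in one stage holds: along the path the bonds change in one stage.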